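Both reactions start from the same partner, `CCN(C)[C:3]#[N:9]`, whose cyano group supplies C3 and N9, and whose nitrogen bearing ethyl and methyl stays attached to C3 throughout. Both follow the same drawn change, written out for the hydrogen member: `[CH:7]#[N+:1][O-:8].CCN(C)[C:3]#[N:9]>>CCN(C)[c:3]1[o:8][n:1][cH:7][n:9]1`. Two bonds form, C7-N9 and O8-C3, and a ring of five atoms closes, holding O8, N1, C7, N9 and C3.

The one difference lies in the other partner: `[CH:7]#[N+:1][O-:8]` carries hydrogen on C7 and `[O-:8][N+:1]#[C:7]Br` carries bromine there. C7 is itself a reacting atom, one end of the new C7-N9 bond. O8, the atom that bonds to C3, stands two bonds away from the group. Three things are open. What does the exchange on C7 do to the barrier? What happens at the transition state to the bond at C7 itself? And does the O8-C3 bond, away from the group, respond at all?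

Energies enter here, and what follows is electronic energy at ωB97M-V/def2-TZVP on geometries from B3LYP-D3(BJ)/def2-SVP in the gas phase wherever nothing else is named, with each barrier counted from the separated molecules. Between the two reactions, going from the hydrogen member to the bromo member lowers the barrier in electronic energy above the separated molecules at ωB97M-V/def2-TZVP//B3LYP-D3(BJ)/def2-SVP in the gas phase by 3.2 kcal/mol, from 13.9 kcal/mol to 10.7 kcal/mol. Beside these values stands a second comparison: the barrier in electronic energy above the separated molecules at B3LYP-D3(BJ)/def2-SVP in the gas phase for the hydrogen member, 9.5 kcal/mol, is higher than that for the bromo member, 7.0 kcal/mol.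

Now the transition states, each with its reacting atoms in a ring of five atoms. The group sits on C7. The bond to ask about next is C7-N9. In the optimised structures, C7-N9 at the transition state of the bromo member, 2.04 Å, is longer than that bond at the transition state of the hydrogen member, 1.98 Å. Then comes the bond between the other pair of atoms, and there O8-C3 at the transition state of the bromo member, 2.45 Å, is shorter than that bond at the transition state of the hydrogen member, 2.53 Å.

Bond orders offer a second measure beside the distances. The bond orders are of Wiberg's kind, in the IAO basis, at B3LYP-D3(BJ)/def2-SVP. How far has each new bond come by that measure? The two members are about the same in the share of its change in bond order that C7-N9 has made and the share of its change in bond order that O8-C3 has made, all at the transition state. As for the place of the saddle point along the path, the transition state is early in both members.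

The step ends at `CCN(C)c1ncno1` for the one reaction and at `CCN(C)c1nc(Br)no1` for the other. The reaction energy in electronic energy between the separate, relaxed molecules of the two sides at ωB97M-V/def2-TZVP//B3LYP-D3(BJ)/def2-SVP in the gas phase for the hydrogen member, -68.3 kcal/mol, is higher than that for the bromo member, -75.9 kcal/mol.

And how does the barrier go with the C7-N9 distance at the transition state?

In this pair the lower barrier in electronic energy above the separated molecules at ωB97M-V/def2-TZVP//B3LYP-D3(BJ)/def2-SVP in the gas phase goes with the longer C7-N9 distance at the transition state.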